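`CC(=O)c1ccc(-c2cc[c:4](-[c:6]3[n:2][o:3][c:9](=O)[o:8]3)o2)cc1`

Look at the drawing with me. C4 is a carbon of a furan ring, and the far end of that ring carries a benzene ring with an acetyl group. On C4 sits C6, a carbon of a second five-membered ring, and you walk round that ring as C6, N2, O3, C9, O8. C9 also bears a carbonyl oxygen outside the ring. Now write the whole change down: `CC(=O)c1ccc(-c2cc[c:4](-[c:6]3[n:2][o:3][c:9](=O)[o:8]3)o2)cc1>>CC(=O)c1ccc(-c2cc[c:4]([N:2]=[C:6]=[O:8])o2)cc1.O=[C:9]=[O:3]`.

As drawn, from left to right, this step is a loss of carbon dioxide from a dioxazolone to an isocyanate (the Lossen type).

What has to happen to the bonds? C4-N2 forms, while C4-C6, N2-O3 and C9-O8 break. C6-O8 rises to a double bond, and O3-C9 rises to a double bond as well. C9 and O3 leave as carbon dioxide, along with the carbonyl oxygen, and C6 stays with N2 and O8 in the isocyanate.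

How high is the barrier of this step? From which point do you count it? Does the number move with the method, or with the medium around the molecule?

Start with the convention: unless something else is named, barriers are counted from the reactant at its lowest located minimum and given in electronic energy, in the gas phase, at ωB97M-V/def2-TZVP//B3LYP-D3(BJ)/def2-SVP. On that footing, the calculation places this saddle point at a barrier that comes to 43.6 kcal/mol above the reactant at its lowest located minimum, in electronic energy at ωB97M-V/def2-TZVP//B3LYP-D3(BJ)/def2-SVP in the gas phase.

Now look at the starting point. The path itself begins at a minimum of its own. Counted from there, the same saddle point stands at a barrier that comes to 42.9 kcal/mol above the minimum at the reactant end of the path, in electronic energy at ωB97M-V/def2-TZVP//B3LYP-D3(BJ)/def2-SVP in the gas phase.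

Next, keep the structures and change the method. What happens to the number? Level after level on the same structures (the saddle point and the minima on both sides, from B3LYP-D3(BJ)/def2-SVP), the barrier in electronic energy above the reactant at its lowest located minimum in the gas phase reads 39.9 kcal/mol at B3LYP-D3(BJ)/def2-SVP, 45.6 kcal/mol at M06-2X/6-311+G(d,p), 50.6 kcal/mol at M06-2X/6-31G(d) and 43.6 kcal/mol at ωB97M-V/def2-TZVP.

Now compare with the level that produced the geometries. Set against B3LYP-D3(BJ)/def2-SVP, M06-2X/6-311+G(d,p)//B3LYP-D3(BJ)/def2-SVP raises the barrier, counted from the reactant at its lowest located minimum, by 5.7 kcal/mol; both barriers are in electronic energy in the gas phase. And the other comparison? Set against B3LYP-D3(BJ)/def2-SVP, M06-2X/6-31G(d)//B3LYP-D3(BJ)/def2-SVP raises the barrier, counted from the reactant at its lowest located minimum, by 10.7 kcal/mol; both barriers are in electronic energy in the gas phase.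

What does a surrounding medium do? You have two continuum models for each of two solvents, so take one solvent at a time. The barrier, counted from the reactant at its lowest located minimum, moves by 0.8 kcal/mol on the way from the gas phase into a conductor-like polarizable continuum model of acetonitrile, at B3LYP-D3(BJ)/def2-SVP, in electronic energy: the two values count as about the same. With the second model of that solvent, the barrier, counted from the reactant at its lowest located minimum, falls by 1.1 kcal/mol on the way from the gas phase into the SMD (solvation model based on density) continuum model of acetonitrile, at B3LYP-D3(BJ)/def2-SVP, in electronic energy.

Turn to the other solvent. The barrier, counted from the reactant at its lowest located minimum, moves by 0.4 kcal/mol on the way from the gas phase into a conductor-like polarizable continuum model of toluene, at B3LYP-D3(BJ)/def2-SVP, in electronic energy: the two values count as about the same. With its second model, the barrier, counted from the reactant at its lowest located minimum, moves by 0.6 kcal/mol on the way from the gas phase into the SMD (solvation model based on density) continuum model of toluene, at B3LYP-D3(BJ)/def2-SVP, in electronic energy: the two values count as about the same.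

Where does the step lead? The path ends at a reaction energy that comes to -48.3 kcal/mol between the minima at the two ends of the path, in electronic energy at B3LYP-D3(BJ)/def2-SVP in the gas phase. The step shows a reaction energy that comes to -43.4 kcal/mol between the minima at the two ends of the path, in electronic energy at ωB97M-V/def2-TZVP//B3LYP-D3(BJ)/def2-SVP in the gas phase.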